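As drawn, the reaction of the methyl member is `C[C:3](C)=[CH2:5].Clc1ccc([C:9](=[O:6])[O:1][OH:4])cc1>>C[C:3]1(C)[CH2:5][O:4]1.Clc1ccc([C:9]([OH:6])=[O:1])cc1`. The alkene `[CH2:5]=[C:3](C)C` has two methyl groups on C3 and two hydrogens on C5. The peracid `[O:6]=[C:9]([O:1][OH:4])c1ccc(Cl)cc1` carries H4 on O4; O4 is bonded to O1, and O1 to C9, which also holds O6 as its carbonyl oxygen. Three bonds form in the same step, C5-O4, C3-O4 and H4-O6, and two break, O4-H4 and O4-O1. O1-C9 rises to a double bond, while C9-O6 and C5-C3 each drop to a single bond.

The cyanomethyl member keeps the peracid and changes one group on the alkene: `[CH2:5]=[C:3](C)CC#N` has one methyl and one cyanomethyl group on C3. The changed group stands directly on an atom that forms a new bond, and its cyano group sits one saturated carbon away from C3.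

From these structures the forecaster reasoned that the peracid is the electrophile and the alkene the nucleophile. It reasoned that the barrier should depend mainly on how electron rich the double bond is. Two methyl groups on C3 should push electron density into that bond. The forecaster thought that the cyano group should still pull on the double bond across the saturated carbon. The forecaster expected the cyanomethyl alkene to be a poorer nucleophile. The forecaster expected the methyl member to have the lower barrier and guessed a definite size for the gap.

The level is ωB97M-V/def2-TZVP//B3LYP-D3(BJ)/def2-SVP in the gas phase, the energies are given in electronic energy and a barrier is counted from the separated molecules, unless something else is named. On the order of the two members, the blind forecast that the methyl member would have the lower barrier holds: the barrier in electronic energy above the separated molecules at ωB97M-V/def2-TZVP//B3LYP-D3(BJ)/def2-SVP in the gas phase for the methyl member, 19.8 kcal/mol, is lower than that for the cyanomethyl member, 22.4 kcal/mol. The blind forecast of 2.0 kcal/mol for the gap by which the methyl member would lie below the other, both barriers taken in electronic energy above the separated molecules at ωB97M-V/def2-TZVP//B3LYP-D3(BJ)/def2-SVP in the gas phase, came out 0.6 kcal/mol too small, which counts as a hit. Read from one member to the other, the barrier in electronic energy above the separated molecules at ωB97M-V/def2-TZVP//B3LYP-D3(BJ)/def2-SVP in the gas phase of the cyanomethyl member lies 2.6 kcal/mol above that of the methyl member.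

The transition states come next. Bond orders are Wiberg bond orders in the IAO basis, at B3LYP-D3(BJ)/def2-SVP. The transition state is early in both members. The changed group stands on C3. The question then goes to C3-O4. At that carbon, C3-O4 at the transition state of the cyanomethyl member, 2.07 Å, is shorter than that bond at the transition state of the methyl member, 2.16 Å. In terms of bond order, C3-O4 stands at 26% of its change in bond order at the transition state of the methyl member, and C3-O4 stands at 31% of its change in bond order at the transition state of the cyanomethyl member. Set against the bond at the methylene end, C3-O4 at the transition state of the methyl member, 2.16 Å, is longer than C5-O4, 2.07 Å, while C5-O4 at the transition state of the cyanomethyl member, 2.07 Å, and C3-O4, 2.07 Å, are about the same. Within the cyanomethyl member, at the transition state of the cyanomethyl member, C5-O4 and C3-O4 are about equally far along.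

Then comes the transfer of H4. H4-O6 at the transition state of the methyl member, 1.64 Å, is longer than that bond at the transition state of the cyanomethyl member, 1.58 Å. For the two bonds of this hydrogen, H4-O6 at the transition state of the methyl member, 1.64 Å, is longer than O4-H4, 1.01 Å, and H4-O6 at the transition state of the cyanomethyl member, 1.58 Å, is longer than O4-H4, 1.02 Å. Beside the bond at C5, at the transition state of the methyl member, H4-O6 is less advanced than C5-O4, and at the transition state of the cyanomethyl member, C5-O4 is further along than H4-O6. The oxygen-oxygen bond is the remaining one to place: O4-O1 is further along than H4-O6 at the transition state of the methyl member, and O4-O1 is further along than H4-O6 at the transition state of the cyanomethyl member. The two members are about the same in the C5-O4 distance, the O4-H4 distance, the O4-O1 distance, the share of its change in bond order that C5-O4 has made, the share of its change in bond order that H4-O6 has made, the share of its change in bond order that O4-H4 has made and the share of its change in bond order that O4-O1 has made, all at the transition state.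

At the far end of the step, the reaction energy in electronic energy between the separate, relaxed molecules of the two sides at ωB97M-V/def2-TZVP//B3LYP-D3(BJ)/def2-SVP in the gas phase for the methyl member, -52.0 kcal/mol, and that for the cyanomethyl member, -51.9 kcal/mol, are about the same. A second pair of barriers belongs here: the barrier in electronic energy above the separated molecules at B3LYP-D3(BJ)/def2-SVP in the gas phase for the methyl member, 9.5 kcal/mol, is lower than that for the cyanomethyl member, 11.4 kcal/mol.

Does the barrier go along with the C3-O4 distance at the transition state?

In this pair the lower barrier in electronic energy above the separated molecules at ωB97M-V/def2-TZVP//B3LYP-D3(BJ)/def2-SVP in the gas phase goes with the longer C3-O4 distance at the transition state.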